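The step under discussion is `C[c:9]1o[c:1](N)[c:6](C)[cH:7]1>>C[C:9]12O[C:1]1(N)[C:6](C)=[CH:7]2`. A class here gathers steps in which the same bonds change; in this step a carbon-carbon bond forms, an aromatic carbon-carbon bond becomes a double bond, two aromatic carbon-carbon bonds become single bonds and two aromatic carbon-oxygen bonds become single bonds; its fellow members are steps that start from one molecule, from a public data set, recomputed here. The sorting looks at the changing bonds and at which of them share an atom, at nothing beyond in the molecule; the members hold up to 10 non-hydrogen atoms.

One bond has to be made, C1-C9, and three further bonds change their order: C1-C6 drops to a single bond, C9-C7 drops to a single bond, and C6-C7 rises to a double bond. The reactant is a neutral furan, a five-membered aromatic ring with one oxygen atom. That oxygen atom links C1 and C9, the two carbons that become bonded, and C6 and C7 link the same two carbons along the other side of the ring. C1 carries an amino group and C9 a methyl group. C6 carries another methyl group, and C7 a hydrogen atom. The product is an isomer of the reactant and is bicyclic. The new C1-C9 bond is shared by a three-membered ring closed by the oxygen atom and a four-membered ring containing the C6-C7 double bond. C1 now bears the oxygen atom, the amino group, C6 and C9. C9 now bears the oxygen atom, its methyl group, C1 and C7. C6 bears its methyl group and C7 its hydrogen atom, on the two ends of that double bond.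

Measured from the minimum at the reactant end of the path, the two barriers share one level, B3LYP-D3(BJ)/def2-SVP in the gas phase, which also gave geometries and harmonic frequencies; in this class one molecule passes through the saddle point. Zero-point energy is what a molecule's vibrations keep at absolute zero; a barrier takes in its change from starting point to saddle point. This step's barrier is 90.6 kcal/mol in electronic energy and 87.9 kcal/mol with zero-point energy: a correction of -2.7 kcal/mol. Over 57 counted steps of the class: a median correction of -2.8 kcal/mol, -3.2 kcal/mol to -2.1 kcal/mol for four in five; this step's correction lies inside that range. With 2.8 kcal/mol taken off, the electronic barrier met the barrier with zero-point energy within 0.7 kcal/mol in at least four of five counted steps; the same serves for a further step of the class. On this step the rule predicts 87.8 kcal/mol, the calculation finds 87.9 kcal/mol, 0.1 kcal/mol away, inside the margin.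

How often such an estimate holds was counted on some computed cases of the class; for further cases it may hold less often.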